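As drawn, `O=[CH:5][NH:7]N[C:2](=O)[OH:4]>>O=[CH:5][OH:4].O=[C:2]1N[NH:7]1` starts from a hydrazine chain with a carbonyl carbon on each nitrogen: N7 bears a hydrogen and the formyl carbon C5, and the neighbouring nitrogen bears C2, the carbonyl carbon of a carbamic acid group whose hydroxy oxygen is O4. The steps classed with this one are steps that start from one molecule, taken from two public data sets and computed anew; they share one pattern of bonds with it: a carbon-nitrogen bond forms, a carbon-oxygen bond forms, a carbon-nitrogen bond breaks and a carbon-oxygen bond breaks. The sorting looks at the changing bonds and at which of them share an atom, at nothing beyond in the molecule; the members hold up to 10 non-hydrogen atoms. C2 carries three heteroatoms: its carbonyl oxygen, O4 and the unlabelled nitrogen. C5 carries a hydrogen, the formyl oxygen and N7. In the step, N7-C5 breaks and C2-O4 breaks, while C5-O4 forms and N7-C2 forms. At the saddle point the reacting atoms form a ring of four atoms. C2 and N7 are both bonded to the unlabelled nitrogen in the reactant, so N7-C2 closes a ring. The products are two separate molecules: formic acid, in which C5 now bears the hydroxy oxygen O4, and a three-membered ring of C2, N7 and the unlabelled nitrogen, a diaziridinone in which C2 now bears N7 in place of O4. Counted from the minimum at the reactant end of the path: electronic energies, gas phase, geometries from B3LYP-D3(BJ)/def2-SVP throughout. At M06-2X/def2-TZVP this step's barrier is 93.0 kcal/mol, at ωB97M-V/def2-TZVP 91.6 kcal/mol: a move by -1.4 kcal/mol. The 107 steps of its class computed alike show -2.1 kcal/mol in the median for that change, eight of ten between -3.6 kcal/mol and -0.8 kcal/mol: this step lies inside that span. For a next step of this class computed alike, add the class's median to its barrier at M06-2X/def2-TZVP and allow 1.5 kcal/mol either way for the barrier at ωB97M-V/def2-TZVP: the sum lay that near in eight of ten or more of the steps counted. If nothing is added, this step's barrier at M06-2X/def2-TZVP is 1.4 kcal/mol off the one at ωB97M-V/def2-TZVP; once the median is added the distance is 0.7 kcal/mol (the sum: 90.9 kcal/mol): within the allowance. This step belongs to the 107 steps counted.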